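Read the ring of atoms in which the bonds change straight off this reaction: `C/[N:7]=[N+:6](\C)[N-:1]C(=O)C(F)(F)F.CC[C:2]#[C:4]C>>CC[C:2]1=[C:4](C)[N:7](C)[N:6](C)[N:1]1C(=O)C(F)(F)F`. At the saddle point the reacting atoms form a ring of five: N1, N6 and N7 from the nitrogen chain, C2 and C4 from the alkyne.

Take the chain of three nitrogens. N7 carries a methyl group and is drawn with a double bond to N6. N6 carries a second methyl group and the formal plus charge. N1 carries the formal minus charge and the trifluoroacetyl group, whose carbonyl stays outside the new ring throughout. The other molecule is an internal alkyne: C2 and C4 are joined by a triple bond, with an ethyl group on C2 and a methyl group on C4.

Now join the ends of the chain to the alkyne. N7 goes onto C4, the carbon with the methyl group, and N1 goes onto C2, the carbon with the ethyl group. So N7-C4 forms and N1-C2 forms in the same step, and two new bonds tie the two molecules into one. N7-N6 drops to a single bond. C4-C2 drops to a double bond.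

The product as drawn is a five-membered ring of three nitrogens and two carbons. Walk round it: C2, N1, N6, N7, C4 and back to C2. Each ring nitrogen now has three single bonds, and the formal charges are gone from the drawing. Both methyl groups on nitrogen, the ethyl group, the methyl group on carbon and the trifluoroacetyl group all stay on the atoms that carried them. No atom is gained or lost between the two sides, and no hydrogen moves. Getting from the open chain and the alkyne to that ring means passing one saddle point.

Each number in a solvent rests on single points at the gas-phase geometries, in electronic energy at B3LYP-D3(BJ)/def2-SVP, and is set against the gas phase; the barrier is counted from the complex of the two partners; up to 0.5 kcal/mol counts as about the same. The calculation gives this ring closure a barrier of 14.6 kcal/mol in the gas phase. Acetonitrile raises the barrier by 2.2 kcal/mol in the conductor-like model and raises it by 2.7 kcal/mol in SMD. Toluene raises the barrier by 1.2 kcal/mol in the conductor-like model and raises it by 1.0 kcal/mol in SMD. In the conductor-like model the barrier comes out 1.0 kcal/mol higher in acetonitrile than in toluene. Charges are IAO charges. The labelled atoms are N1, N6 and N7 of the nitrogen chain and C2 and C4 of the alkyne, and at them N7-C4 and N1-C2 form, N7-N6 drops to a single bond and C4-C2 drops to a double bond. The labelled atoms bear 0.31 e less charge, whatever its sign, at the transition state than at the reactant end of the path. In every 100 steps computed alike whose labelled atoms bear over 0.10 e less charge, signs aside, at the transition state, acetonitrile in the conductor-like model lowers the barrier in 31, raises it in 34 and leaves it about the same in 35: this step belongs to the 34 with the higher barrier; in SMD acetonitrile raises this step's barrier.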